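Start with what sits on the reacting atoms. In `[BH3-:7][NH3+:4]`, B7 and N4 are bonded to each other, B7 carries three hydrogens including H7, and N4 carries three including H4. In `C/[N:9]=[CH:5]/c1ccccc1Cl`, N9 bears a methyl group, while C5 bears one hydrogen and an aryl ring with a chlorine on the ortho position. H4 has to move from nitrogen to nitrogen and H7 from boron to carbon: H4-N9 and H7-C5 form, H4-N4 and B7-H7 break, and C5-N9 drops to a single bond.

From these structures, the forecaster reasoned that the hydridic boron-hydrogen bond and the acidic nitrogen-hydrogen bond should reinforce each other. It reasoned that the chlorine should make C5 a slightly better hydride acceptor. The forecaster expected the stretching of the boron-hydrogen bond and the pyramidalizing of C5 to cost energy all the same. It thought the matched polarity would keep the barrier below that of a nonpolar alkene. For the overall energy, the forecaster judged that losing two hydrogens would cost the boron partner about what its new boron-nitrogen double bond would repay. It expected the reduced carbon-nitrogen bond to pay clearly, and it thought the lost conjugation with the ring would trim that gain.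

The level is ωB97M-V/def2-TZVP//B3LYP-D3(BJ)/def2-SVP in the gas phase and the energies are given in electronic energy, unless something else is named; a barrier is counted from the separated molecules. The saddle point of this double hydrogen transfer stands at a 12.8 kcal/mol barrier in electronic energy above the separated molecules at ωB97M-V/def2-TZVP//B3LYP-D3(BJ)/def2-SVP in the gas phase. The blind forecast of 22.0 kcal/mol for the barrier in electronic energy above the separated molecules at ωB97M-V/def2-TZVP//B3LYP-D3(BJ)/def2-SVP in the gas phase came out 9.2 kcal/mol too high.

A chemist planning a reaction will want that number in other currencies. Zero-point energy comes next, and it brings an 11.0 kcal/mol barrier in electronic energy with zero-point energy above the separated molecules at ωB97M-V/def2-TZVP//B3LYP-D3(BJ)/def2-SVP in the gas phase. The enthalpy version is a 10.1 kcal/mol barrier in enthalpy above the separated molecules at ωB97M-V/def2-TZVP//B3LYP-D3(BJ)/def2-SVP in the gas phase. The first free-energy figure is a 22.3 kcal/mol barrier in free energy (harmonic, 1 atm) above the separated molecules at ωB97M-V/def2-TZVP//B3LYP-D3(BJ)/def2-SVP in the gas phase. The free energy of activation is what it costs to reach the saddle point from the separated starting molecules at a chosen temperature and standard state, and it is the quantity that sets the rate. Treating the low modes differently brings a 22.9 kcal/mol barrier in free energy (low modes after Grimme, 1 atm) above the separated molecules at ωB97M-V/def2-TZVP//B3LYP-D3(BJ)/def2-SVP in the gas phase. The choice of standard state then gives a 20.4 kcal/mol barrier in free energy (harmonic, 1 M) above the separated molecules at ωB97M-V/def2-TZVP//B3LYP-D3(BJ)/def2-SVP in the gas phase and a 21.0 kcal/mol barrier in free energy (low modes after Grimme, 1 M) above the separated molecules at ωB97M-V/def2-TZVP//B3LYP-D3(BJ)/def2-SVP in the gas phase.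

At the far end of the step, the products come in with a reaction energy of -26.6 kcal/mol in electronic energy between the separate, relaxed molecules of the two sides at ωB97M-V/def2-TZVP//B3LYP-D3(BJ)/def2-SVP in the gas phase. The blind forecast of -12.0 kcal/mol for the reaction energy in electronic energy between the separate, relaxed molecules of the two sides at ωB97M-V/def2-TZVP//B3LYP-D3(BJ)/def2-SVP in the gas phase came out 14.6 kcal/mol too high.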